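In `N#CC[C:7]#[CH:3].C[BH:5]C>>C[B:5](C)/[CH:3]=[CH:7]/CC#N`, C3 is the end carbon of the alkyne and carries one hydrogen, C7 is the inner alkyne carbon and carries a methylene group that bears a cyano group, and B5 carries two methyl groups and H5. The alkyne molecule is a small nitrile of four carbons, with the methylene carbon as the one atom between C7 and the cyano group. The other molecule is a neutral borane, and its boron has three bonds: two to methyl carbons and one to hydrogen. Boron attaches to the end of the triple bond, where C3-B5 forms. H5 passes from boron to the inner alkyne carbon: B5-H5 breaks and C7-H5 forms in the same step. C3-C7 drops to a double bond, which in the product has boron on C3 and the former H5 on C7.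

We have computed 32 reactions of this reaction's class ourselves and counted them into a card (the numbers of one class's reactions, counted together); as drawn, each of them is a hydroboration of an alkyne by a free monomeric borane, boron and hydrogen adding to one side over four centres; all of them pair a terminal alkyne with dimethylborane, or methoxyethyne with catecholborane; for each the path counted is the one that forms the new stereogenic double bond in the (E) form. Electronic energies throughout, at ωB97M-V/def2-TZVP//B3LYP-D3(BJ)/def2-SVP in the gas phase; barriers are measured from the separated molecules. With 1.6 kcal/mol as their median, eight of ten of the card's barriers fall between 0.0 kcal/mol and 3.4 kcal/mol. Tried on its own members, each left out in turn, the median of the others misses the calculated barrier by 1.6 kcal/mol on the mean; 84% of these estimates lie within two kcal/mol. The other members' median gives this reaction 1.6 kcal/mol. The barrier that the calculation finds for this reaction is 3.1 kcal/mol. Held against the range that eight in ten of the card's barriers fill, this barrier lies inside it. By 1.5 kcal/mol the estimate is too low: a miss about as large as the card's mean error, 1.6 kcal/mol. At the saddle point, eight of ten of the card's reactions show C3-B5 at 1.74 Å to 1.82 Å; estimate 1.77 Å, calculation 1.79 Å; eight of ten of the card's reactions show C7-H5 at 1.85 Å to 1.97 Å; estimate 1.87 Å, calculation 1.87 Å; eight of ten of the card's reactions show B5-H5 at 1.23 Å to 1.25 Å; estimate 1.25 Å, calculation 1.25 Å.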